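`C/[N+:8]([CH2-:6])=[CH:5]/C#N.CO[CH:4]=[CH2:3]>>CO[C@H:4]1[C@H:5](C#N)[N:8](C)[CH2:6][CH2:3]1`

`C/[N+:8]([CH2-:6])=[CH:5]/C#N.C1CC1[CH:4]=[CH2:3]>>C[N:8]1[CH2:6][CH2:3][C@@H:4](C2CC2)[C@@H:5]1C#N`

One class holds both reactions shown: taken from left to right as drawn, either one is a 1,3-dipolar cycloaddition of an azomethine ylide to an alkene.

One group is changed between the two members: the methoxy member carries a methoxy group where the cyclopropyl member carries a cyclopropyl group. On the left-hand side of each reaction stand two molecules. One is an azomethine ylide with a formal positive charge on N8, a formal negative charge on the methylene end C6, and a carbon-nitrogen double bond at C5, the carbon bearing the cyano group. The other is an alkene whose terminal methylene carbon C3 is double-bonded to C4. On the right-hand side stands one molecule built on a five-membered ring. That ring runs from N8 through C5, C4, C3 and C6 back to N8. Two bonds form in both members: C5-C4 and C6-C3. C4-C3 drops to a single bond. The carbon-nitrogen double bond is gone, with a single bond in its place, and both formal charges are gone. The changed group sits on C4, an atom whose bonds change, on both sides: on the left on an alkene carbon, on the right on a ring carbon bonded to C5 and C3. In the methoxy member the oxygen of the group is bonded to C4; in the cyclopropyl member a ring carbon of the group is.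

The four reaction energies are computed at B3LYP-D3(BJ)/def2-SVP for the gas phase; either member's reaction energy is a difference between the separate, relaxed molecules of the two sides: right-hand side less left-hand side; reactants and products keep the structures optimised at B3LYP-D3(BJ)/def2-SVP, where their harmonic frequencies are computed as well; two reaction energies within 1.0 kcal/mol of each other are too close to call; otherwise the more negative one is named as the lower; the conditions behind a free energy are an ideal gas at 1 atm for each molecule, and 298.15 K; a product that is one molecule has less free motion than the two reactants had, and only the free energy counts that loss of entropy.

For the reaction energy in electronic energy the calculation returns -52.9 kcal/mol for the methoxy member and -57.1 kcal/mol for the cyclopropyl member: the cyclopropyl member is lower in reaction energy by 4.2 kcal/mol.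

The methoxy member has a reaction energy of -34.8 kcal/mol in free energy, the cyclopropyl member one of -38.0 kcal/mol: the cyclopropyl member is lower in reaction energy by 3.2 kcal/mol.

On paper, the cyclopropyl member's reaction forwards and the methoxy member's backwards add up to an exchange, whose energy is the cyclopropyl member's reaction energy less the methoxy member's.

The shifts from electronic energy to free energy are +18.1 kcal/mol (the methoxy member) and +19.1 kcal/mol (the cyclopropyl member); the difference was -4.2 kcal/mol and becomes -3.2 kcal/mol: a change of 1.0 kcal/mol.

For 381 pairs from 354 reactions of the class, one reaction energy shifts by 18.6 kcal/mol and a pair's difference by 0.5 kcal/mol (median sizes); in eight pairs out of ten the difference changes by 1.0 kcal/mol at most; for the 298 pairs that can be ranked in electronic energy, the ranking in free energy is the same in 278, reversed in none and too close to call in 20; this pair was itself counted.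

If a further pair from the class is to be judged, the difference in free energy can be put equal to the one in electronic energy, a rule that is off by 1.0 kcal/mol or less eight times out of ten; the lower member stays the lower in 278 of 298 pairs that can be ranked; the 0.5 kcal/mol of a difference compares with 18.6 kcal/mol for a reaction energy on its own: at least double; the counts compare one setting with the other and give no verdict on the harmonic treatment.

Carried over unchanged, this pair's difference would be off by 1.0 kcal/mol, within the 1.0 kcal/mol allowed; the ranking is the same both times: the cyclopropyl member lies lower in electronic energy and in free energy.

How often such an estimate holds was counted on some computed cases of the class; for further cases it may hold less often.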